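As drawn, the reactant `C[c:3]1[cH:7][n:2]o[c:4]1N` is a five-membered ring holding two adjacent heteroatoms, the ring oxygen and N2. C4 carries the amino group and is bonded to the ring oxygen and to C3. C3 carries the methyl group and is bonded to C7, which bears a hydrogen and is joined to N2. The product `CC1=CN2OC12N` keeps every one of these links and adds one. The labelled reaction is `C[c:3]1[cH:7][n:2]o[c:4]1N>>C[C:3]1=[CH:7][N:2]2O[C:4]21N`. C4-N2 forms across the ring, so the ring oxygen, C4 and N2 close a ring of three atoms, while C3, C7, N2 and C4 make up a ring of four atoms fused to it. In the drawing of the product C3 and C7 share a localized double bond, and C4 has four single bonds.

From these structures the forecaster reasoned that the cyclic delocalization of the five-membered ring would be given up entirely. It reasoned that N2 would become pyramidal and that C4 would become a saturated centre shared by two small rings. The forecaster judged that neither the amino group nor the methyl group could offset this cost. The product was therefore expected to lie high above the reactant, and the transition state was expected to look like the bicyclic product, hence late. The forecaster argued that a lone bond formation with no bond breaking should be a continuous motion of C4 toward N2, so it expected a path in one stage without a hidden intermediate. The barrier should exceed ordinary pericyclic values, the forecaster thought, since two costs would be paid at once.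

Before the path is followed, two conventions are needed. For the energies, the level is B3LYP-D3(BJ)/def2-SVP in the gas phase and the energies are given in electronic energy, unless something else is named; a barrier is counted from the minimum at the reactant end of the path. For the electronic descriptors, charges are IAO charges and bond orders are Wiberg bond orders in the IAO basis.

Where does the saddle point stand within the bond changes? The calculation finds that the transition state lies at 35% of the stretch of the path in which the bonds change. On this question of position, the blind forecast that the transition state would be late does not hold: judged by how far the bond changes have come, the transition state is central.

How high is the climb? The calculation gives a barrier of 80.9 kcal/mol in electronic energy above the minimum at the reactant end of the path at B3LYP-D3(BJ)/def2-SVP in the gas phase. The calculation also gives a barrier of 77.8 kcal/mol in electronic energy above the minimum at the reactant end of the path at ωB97M-V/def2-TZVP//B3LYP-D3(BJ)/def2-SVP in the gas phase. As to the height, the blind forecast of 70.0 kcal/mol for the barrier in electronic energy above the minimum at the reactant end of the path at B3LYP-D3(BJ)/def2-SVP in the gas phase came out 10.9 kcal/mol too low.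

Beyond the saddle point the quantity to watch is the separation of C4 and N2 and the bond order between them. The calculation finds that at 54% of the stretch of the path in which the bonds change the electronic energy at B3LYP-D3(BJ)/def2-SVP in the gas phase is 79.6 kcal/mol above the minimum at the reactant end of the path, with C4-N2 at 1.73 Å (bond order 0.57).

What remains to look at is the product end of the stretch, where the ring of three atoms is closing. There, at 98% of that stretch the energy is 71.8 kcal/mol, with C4-N2 at 1.51 Å (bond order 0.82).

The remaining question is how the bond changes are distributed along the path: the blind forecast that the path would run in one stage holds: along the path the bonds change in one stage.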